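Notes to self on a pair of fragmentations. Start with the drawings. The hydroxy member is `N[CH:8]([CH3:9])[CH:1](O)[C:5](=O)O`, the methyl member is `C[CH:1]([C:5](=O)O)[CH:8](N)[CH3:9]`. In both, C1 carries the carboxyl carbon C5, and its neighbour C8 carries an amino group and the methyl carbon C9. The one thing that changes is the group on C1: hydroxy or methyl. That puts it directly on an atom that gives up a bond. As drawn, C1-C5 breaks, C8-C9 breaks, and C9-C5 forms, which releases acetic acid `[CH3:9][C:5](=O)O`. C1-C8 rises to a double bond in the other fragment. The reacting atoms C1, C5, C9 and C8 make a ring of four atoms at the transition state.

What would one guess from the structures alone? The forecaster reasoned that the methyl group would feed the growing double bond as a plain alkyl substituent and would do nothing special in the reactant. The forecaster thought the hydroxy group would tie itself to the carbonyl oxygen of the neighbouring carboxyl group in the reactant, and it reasoned that this contact would have to be given up as C1 and C5 part. The forecaster argued that the electronegative oxygen would pull density off C1 when C1 should be supplying it, and that the enol product would gain nothing over the alkene. The forecaster expected the methyl member to have the lower barrier.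

Convention for the energies: unless something else is named, an energy here is an electronic energy at ωB97M-V/def2-TZVP on geometries from B3LYP-D3(BJ)/def2-SVP in the gas phase, and a barrier is counted from the minimum at the reactant end of the path. On the ranking, the blind forecast that the methyl member would have the lower barrier does not hold: the barrier in electronic energy above the minimum at the reactant end of the path at ωB97M-V/def2-TZVP//B3LYP-D3(BJ)/def2-SVP in the gas phase for the hydroxy member, 80.1 kcal/mol, is lower than that for the methyl member, 83.4 kcal/mol. The blind forecast of 3.0 kcal/mol for the gap by which the methyl member would lie below the other, both barriers taken in electronic energy above the minimum at the reactant end of the path at ωB97M-V/def2-TZVP//B3LYP-D3(BJ)/def2-SVP in the gas phase, came out 6.3 kcal/mol too large. Stated from one member to the other, the barrier in electronic energy above the minimum at the reactant end of the path at ωB97M-V/def2-TZVP//B3LYP-D3(BJ)/def2-SVP in the gas phase of the hydroxy member lies 3.3 kcal/mol below that of the methyl member.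

Now the two saddle points, and one definition for them: by bond order is meant the Wiberg bond order in the IAO basis, at B3LYP-D3(BJ)/def2-SVP. The varied group stands on C1. The bond to ask about at the start is C1-C5. In the optimised structures, C1-C5 at the transition state of the hydroxy member, 1.54 Å, is shorter than C8-C9, 2.35 Å, and C8-C9 at the transition state of the methyl member, 2.40 Å, is longer than C1-C5, 1.55 Å. As for progress, at the transition state of the hydroxy member, C8-C9 is further along than C1-C5, and at the transition state of the hydroxy member, C9-C5 is further along than C1-C5. The same two checks for the other substituent: at the transition state of the methyl member, C1-C5 is less advanced than C8-C9, and C9-C5 is further along than C1-C5 at the transition state of the methyl member. Side by side, the two members are about the same in the C9-C5 distance, the C1-C5 distance, the share of its change in bond order that C9-C5 has made, the share of its change in bond order that C1-C5 has made and the share of its change in bond order that C8-C9 has made, all at the transition state. The methyl departure from C8 is the entry to keep an eye on: C8-C9 at the transition state of the hydroxy member, 2.35 Å, is shorter than that bond at the transition state of the methyl member, 2.40 Å. For the position along the path, the transition state is central in both members.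

Where each step ends: the calculation finds a reaction energy for the hydroxy member of 17.5 kcal/mol in electronic energy between the minima at the two ends of the path at ωB97M-V/def2-TZVP//B3LYP-D3(BJ)/def2-SVP in the gas phase. Its partner comes to a reaction energy for the methyl member of 16.5 kcal/mol in electronic energy between the minima at the two ends of the path at ωB97M-V/def2-TZVP//B3LYP-D3(BJ)/def2-SVP in the gas phase.

Finally the barriers with the geometry's own functional, for reference. The hydroxy compound has a barrier for the hydroxy member of 77.3 kcal/mol in electronic energy above the minimum at the reactant end of the path at B3LYP-D3(BJ)/def2-SVP in the gas phase. The methyl compound has a barrier for the methyl member of 80.8 kcal/mol in electronic energy above the minimum at the reactant end of the path at B3LYP-D3(BJ)/def2-SVP in the gas phase.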